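`C[C:7](Cl)=[C:3]=O.CCC(C)=[C:4]=[O:5]`

The bonds to make are C7-C4 and C3-O5, and the double bonds that have to become single are C7-C3 and C4-O5: `C[C:7](Cl)=[C:3]=O.CCC(C)=[C:4]=[O:5]>>CC/C(C)=[C:4]1\[C@:7](C)(Cl)[C:3](=O)[O:5]1`. As drawn, from left to right, this step is a [2+2] cycloaddition of two ketenes to a 4-alkylidene beta-lactone (the diketene type).

The left-hand molecule is a ketene with two different groups on its end carbon. C7 bears a methyl group and a chlorine atom and is double-bonded to C3, and C3 is double-bonded in turn to an oxygen atom that carries no label. The right-hand molecule is also a ketene. Its end carbon bears a methyl group and an ethyl group and is double-bonded to C4, and C4 is double-bonded to O5.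

Each ketene takes part through a different double bond. The chlorinated molecule brings its carbon-carbon double bond, C7-C3, and the other molecule brings its carbon-oxygen double bond, C4-O5. C7 forms a new bond to C4, and C3 forms a new bond to O5. C7-C3 drops to a single bond, and C4-O5 drops to a single bond. The double bond between C4 and the carbon with the methyl and ethyl groups stands on both sides of the arrow, and so does the double bond between C3 and its unlabelled oxygen.

The product holds a new four-membered ring of C7, C3, O5 and C4. C7 now bears four different groups and is a stereocentre, C3 is a ring carbonyl carbon, and C4 holds the double bond outside the ring.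

Counted from the separated molecules; in this class two molecules meet at the saddle point; all at B3LYP-D3(BJ)/def2-SVP in the gas phase, the geometries and harmonic frequencies too. The energy that vibrations keep at absolute zero, the zero-point energy, differs between starting point and saddle point: that difference is added. The barrier goes from 17.5 kcal/mol in electronic energy to 18.2 kcal/mol with zero-point energy: by +0.7 kcal/mol. Over 272 counted reactions of the class: a median of +1.3 kcal/mol, +0.8 kcal/mol to +1.9 kcal/mol for four in five. Adding 1.3 kcal/mol to the electronic barrier of each of these reactions gave the one with zero-point energy to within 0.6 kcal/mol in at least four cases in five: the margin to keep. Here: 17.5 kcal/mol plus 1.3 kcal/mol makes 18.8 kcal/mol, against 18.2 kcal/mol computed: 0.6 kcal/mol apart, inside the margin.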